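How high is the barrier of the step `N#CC[N:9]=[N+:6]=[N-:4].c1cncc([C:5]#[CH:3])c1>>N#CC[n:9]1[n:6][n:4][c:5](-c2cccnc2)[cH:3]1`, how long are the two new bonds at its saddle point, and how far along is that saddle point?

The forecaster could see only the structures, the bonds that change, the level, the medium and the question; it could see no number of the calculation. As drawn, from left to right, this step is a 1,3-dipolar cycloaddition of an azide to an alkyne. Partner A is `N#CC[N:9]=[N+:6]=[N-:4]`, which bears N4, N6 and N9, and partner B is `[CH:3]#[C:5]c1cccnc1`, which bears C3 and C5. N9 is the azide nitrogen bonded to the methylene carbon that carries the cyano group, and N4 is the terminal azide nitrogen, with N6 between them. C3 is the terminal alkyne carbon, and C5 is the alkyne carbon that carries the pyridine ring. Two bonds form, N9-C3 and N4-C5. The drawn product holds a five-membered ring of three nitrogens and two carbons.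

The forecaster reasoned that the cyano group would pull electron density from the azide and lower its frontier orbitals. It judged that the pyridine ring would be a mild acceptor as well. The forecaster concluded that neither partner would be strongly activated toward the other, and that the barrier would get no special help from either group. For the geometry, the forecaster mistakenly reasoned that N4 would have the larger coefficient in the nucleophilic orbital of the azide; the larger one is in fact on the substituted nitrogen, N9. It argued that the ring on C5 would stabilise developing charge. The forecaster expected N9-C3 to form more fully than N4-C5, and expected unequal lengths for the two bonds at the transition state. Both bonds should still be well stretched compared with the final ring bonds. The forecaster pictured a ring still far from formed, and it concluded that the transition state would be early.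

Now the answer, beginning with the height of the climb. Unless something else is named, an energy here is an electronic energy at ωB97M-V/def2-TZVP on geometries from B3LYP-D3(BJ)/def2-SVP in the gas phase, and a barrier is counted from the separated molecules. On the geometries optimised at B3LYP-D3(BJ)/def2-SVP, the saddle point's and those of the minima on both sides, the barrier in electronic energy above the separated molecules in the gas phase comes to 13.9 kcal/mol at B3LYP-D3(BJ)/def2-SVP, 17.9 kcal/mol at M06-2X/6-31G(d), 13.8 kcal/mol at PBE0-D3(BJ)/def2-SVP, 21.8 kcal/mol at ωB97X-D/def2-TZVP and 19.6 kcal/mol at ωB97M-V/def2-TZVP. The blind forecast of 24.0 kcal/mol for the barrier in electronic energy above the separated molecules at ωB97M-V/def2-TZVP//B3LYP-D3(BJ)/def2-SVP in the gas phase lies 4.4 kcal/mol over the calculated value.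

The medium comes next, with two continuum models of acetonitrile on the same geometries. Going from the gas phase to a conductor-like polarizable continuum model of acetonitrile at B3LYP-D3(BJ)/def2-SVP, in electronic energy, raises the barrier, counted from the separated molecules, by 1.5 kcal/mol. Going from the gas phase to the SMD (solvation model based on density) continuum model of acetonitrile at B3LYP-D3(BJ)/def2-SVP, in electronic energy, moves the barrier, counted from the separated molecules, by 0.3 kcal/mol, which counts as about the same.

Across the whole step, from the two separate molecules to the ring, the calculation arrives at a reaction energy of -74.2 kcal/mol in electronic energy between the separate, relaxed molecules of the two sides at ωB97M-V/def2-TZVP//B3LYP-D3(BJ)/def2-SVP in the gas phase.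

What do the frontier orbitals of the separate molecules look like? Partner A has the HOMO of partner A at -7.9 eV at B3LYP-D3(BJ)/def2-SVP and the LUMO of partner A at -1.6 eV at B3LYP-D3(BJ)/def2-SVP. Partner B has the HOMO of partner B at -6.9 eV at B3LYP-D3(BJ)/def2-SVP and the LUMO of partner B at -1.5 eV at B3LYP-D3(BJ)/def2-SVP. The gap from the HOMO of partner A to the LUMO of partner B at B3LYP-D3(BJ)/def2-SVP, 6.4 eV, is larger than the gap from the HOMO of partner B to the LUMO of partner A at B3LYP-D3(BJ)/def2-SVP, 5.3 eV.

The geometry of the saddle point is the next part of the answer. The optimised structure has an N9-C3 distance of 2.17 Å at the transition state. The forecast of 2.15 Å for N9-C3 is 0.02 Å shorter than the calculated value and counts as a hit. The second new bond appears as an N4-C5 distance of 2.25 Å. The forecast of 2.30 Å for N4-C5 is 0.05 Å longer than the calculated value and counts as a hit. N9-C3 at the transition state, 2.17 Å, is shorter than N4-C5, 2.25 Å. In the finished ring the structure has an N9-C3 distance of 1.36 Å at the product end of the path and an N4-C5 distance of 1.37 Å.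

How far along do the two new bonds stand? Bond orders are Wiberg bond orders in the IAO basis and charges are IAO charges, at B3LYP-D3(BJ)/def2-SVP. The saddle point carries N9-C3 with a bond order of 0.28 at the transition state and N4-C5 with a bond order of 0.27. Inside the partners stand N6-N4 with a bond order of 2.16 and C3-C5 with a bond order of 2.49. N9-C3 stands at 22% of its change in bond order, and N4-C5 stands at 20% of its change in bond order. On average the two forming bonds stand at 21% of their change in bond order. The calculation assigns the step a synchronicity of 0.96 at the transition state. At the transition state, N9-C3 and N4-C5 are about equally far along. Along the path N9-C3 and N4-C5 change together, and the path runs in one stage. The blind forecast that the transition state would be early holds: the saddle point is early.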